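At the reactant end nothing has changed yet, and two molecules stand side by side: `C[CH-:7]/[NH+:2]=[N:3]/O` and `C1[CH2:4][CH2:5]1`. In the chain-like partner, C7 carries a methyl group and a formal negative charge, N2 carries a hydrogen and a formal positive charge, and N3 is drawn with a double bond to N2 and bears a hydroxyl group. The other partner is a ring of three methylene carbons, of which C4 and C5 are labelled.

What has to happen to reach `C[CH:7]1[NH:2][N:3](O)[CH2:4]C[CH2:5]1`? The product is a six-membered ring as drawn. C7-C5 forms and C4-N3 forms, while C4-C5 breaks, so the small ring opens and its three carbons are taken into the new one. The unlabelled methylene stays bonded to C4 and to C5 throughout. N3-N2 drops to a single bond. The formal charges on C7 and N2 are gone in the product.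

Three questions are open. Where do the atoms stand, and what is the energy, at the start of the stretch in which the bonds change? Where on that stretch is the top, and how high is it? And how do the changes of the three bonds relate to one another?

Two conventions are needed for what comes next. For the energies, unless something else is named, an energy here is an electronic energy at B3LYP-D3(BJ)/def2-SVP in the gas phase, and a barrier is counted from the complex of the two partners. For the bonds, the charges are IAO charges and the bond orders are of Wiberg's kind, in the IAO basis.

The thing to look at near the start is the pair of contacts from C7 and N3 to the two labelled carbons, and the ring bond between those carbons. In the computed path, at 1% of the stretch of the path in which the bonds change the electronic energy at B3LYP-D3(BJ)/def2-SVP in the gas phase is 28.7 kcal/mol above the complex of the two partners, with C7-C5 at 2.42 Å (bond order 0.06), C4-N3 at 2.54 Å (0.05), C4-C5 at 1.67 Å (0.93).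

Where is the top? On this path the transition state lies at 29% of the stretch of the path in which the bonds change. The reacting atoms C7, N2, N3, C4 and C5 form a ring of five atoms there. As to its character, judged by how far the bond changes have come, the transition state is central.

How do the bond that opens and the carbon-carbon bond that closes compare at that place? C4-C5 and C7-C5 are about equally far along at the transition state. Does the path pause anywhere between the two ends? The path runs in one stage.

Beyond the top, the same three distances are worth reading again, now with an eye on what remains between C4 and C5 and on the two contacts at C7 and N3. According to the calculation, at 50% of the stretch of the path in which the bonds change the electronic energy at B3LYP-D3(BJ)/def2-SVP in the gas phase is 39.4 kcal/mol above the complex of the two partners, with C7-C5 at 1.96 Å (bond order 0.78), C4-N3 at 2.31 Å (0.62), C4-C5 at 2.25 Å (0.15).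

How high is the top itself? The optimised saddle point corresponds to a barrier of 53.8 kcal/mol in electronic energy above the complex of the two partners at B3LYP-D3(BJ)/def2-SVP in the gas phase. A single-point energy on the same geometries yields a barrier of 58.5 kcal/mol in electronic energy above the complex of the two partners at ωB97M-V/def2-TZVP//B3LYP-D3(BJ)/def2-SVP in the gas phase.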